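`CC(=O)[C:8](C)=[N+:1]=[N-:4].C[C:7]#[C:2]c1ccccn1`

Two bonds to make, C8-C2 and N4-C7, and none to break outright, in `CC(=O)[C:8](C)=[N+:1]=[N-:4].C[C:7]#[C:2]c1ccccn1>>CC(=O)[C@:8]1(C)[N:1]=[N:4][C:7](C)=[C:2]1c1ccccn1`. I start with the left side. C8 is the diazo carbon, and it carries a methyl group and an acetyl group. N1 stands between C8 and N4, and N4 is the end of the chain. On the alkyne, C7 bears a methyl group and C2 bears the pyridine ring. Now the right side. C8-N1 drops to a single bond. C2-C7 is triple as drawn on the left and double as drawn on the right. Each carbon keeps its groups. The new ring runs C8, N1, N4, C7, C2, so it has five atoms as drawn. The step drawn here, read from left to right, is a 1,3-dipolar cycloaddition of a diazo compound to an alkyne.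

Now to the calculation. My structures come from B3LYP-D3(BJ)/def2-SVP: the saddle point and the minima on both sides were optimised there, and every other level here is a single point on those geometries. At the saddle point the reacting atoms form a ring of five atoms, and the carbonyl group on C8 is s-trans. I have three open questions. How high is this saddle point? How far does that number differ from level to level? Does the reaction energy differ too?

Unless the sentence names something else, read every energy as electronic energy at B3LYP-D3(BJ)/def2-SVP in the gas phase and every barrier as measured from the separated molecules. I begin with the level of the geometry, where the step has a barrier of 12.2 kcal/mol above the separated molecules, in electronic energy at B3LYP-D3(BJ)/def2-SVP in the gas phase. Across the whole step I get a reaction energy that comes to -49.8 kcal/mol between the separate, relaxed molecules of the two sides, in electronic energy at B3LYP-D3(BJ)/def2-SVP in the gas phase.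

Next comes B3LYP-D3(BJ)/6-31G(d), the same functional with another basis set. Here the calculation gives a barrier of 11.2 kcal/mol above the separated molecules, in electronic energy at B3LYP-D3(BJ)/6-31G(d)//B3LYP-D3(BJ)/def2-SVP in the gas phase. The whole step comes out with a reaction energy that comes to -52.3 kcal/mol between the separate, relaxed molecules of the two sides, in electronic energy at B3LYP-D3(BJ)/6-31G(d)//B3LYP-D3(BJ)/def2-SVP in the gas phase. Set against B3LYP-D3(BJ)/def2-SVP, B3LYP-D3(BJ)/6-31G(d)//B3LYP-D3(BJ)/def2-SVP moves the barrier, counted from the separated molecules, by 1.0 kcal/mol: the two values count as about the same; both barriers are in electronic energy in the gas phase.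

I keep that basis set and change the functional. This single point yields a barrier of 15.3 kcal/mol above the separated molecules, in electronic energy at M06-2X/6-31G(d)//B3LYP-D3(BJ)/def2-SVP in the gas phase. For the whole step I now have a reaction energy that comes to -54.8 kcal/mol between the separate, relaxed molecules of the two sides, in electronic energy at M06-2X/6-31G(d)//B3LYP-D3(BJ)/def2-SVP in the gas phase. Set against B3LYP-D3(BJ)/def2-SVP, M06-2X/6-31G(d)//B3LYP-D3(BJ)/def2-SVP raises the barrier, counted from the separated molecules, by 3.1 kcal/mol; both barriers are in electronic energy in the gas phase.

One level remains, ωB97X-D/6-311+G(d,p), with a functional and a basis set of its own. The saddle point now stands at a barrier of 17.1 kcal/mol above the separated molecules, in electronic energy at ωB97X-D/6-311+G(d,p)//B3LYP-D3(BJ)/def2-SVP in the gas phase. The whole step carries a reaction energy that comes to -52.4 kcal/mol between the separate, relaxed molecules of the two sides, in electronic energy at ωB97X-D/6-311+G(d,p)//B3LYP-D3(BJ)/def2-SVP in the gas phase. Set against B3LYP-D3(BJ)/def2-SVP, ωB97X-D/6-311+G(d,p)//B3LYP-D3(BJ)/def2-SVP raises the barrier, counted from the separated molecules, by 4.9 kcal/mol; both barriers are in electronic energy in the gas phase.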